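In `CC(C)[S@@+:6](C)[CH3:1]` the sulfur S6 carries a formal positive charge and three carbon groups: an isopropyl group, a methyl group, and the methyl carbon C1. C1 itself bears three hydrogens and nothing else beside S6. The other partner is the bare anion `[Br-:2]`. In the drawn products, `[CH3:1][Br:2]` and `C[S:6]C(C)C`, both species are neutral. The bond Br2-C1 forms and the bond C1-S6 breaks in the same step, so a methyl group passes from sulfur to bromine. How high is the saddle point of this transfer, and which of several correct numbers is meant by its height? For what follows, the level is ωB97M-V/def2-TZVP//B3LYP-D3(BJ)/ma-def2-SVP (with p functions on hydrogen) in a conductor-like polarizable continuum model of acetonitrile and the energies are given in electronic energy, unless something else is named; a barrier is counted from the separated molecules; the geometries were optimised in that medium too. On that convention the calculation gives a 25.4 kcal/mol barrier in electronic energy above the separated molecules at ωB97M-V/def2-TZVP//B3LYP-D3(BJ)/ma-def2-SVP (with p functions on hydrogen) in a conductor-like polarizable continuum model of acetonitrile. What happens to this number as the kind of energy is changed step by step? With the vibrational ground level included, the climb becomes a 24.1 kcal/mol barrier in electronic energy with zero-point energy above the separated molecules at ωB97M-V/def2-TZVP//B3LYP-D3(BJ)/ma-def2-SVP (with p functions on hydrogen) in a conductor-like polarizable continuum model of acetonitrile. The thermal terms then lead to a 24.2 kcal/mol barrier in enthalpy above the separated molecules at ωB97M-V/def2-TZVP//B3LYP-D3(BJ)/ma-def2-SVP (with p functions on hydrogen) in a conductor-like polarizable continuum model of acetonitrile. The next kind of energy yields a 30.2 kcal/mol barrier in free energy (harmonic, 1 atm) above the separated molecules at ωB97M-V/def2-TZVP//B3LYP-D3(BJ)/ma-def2-SVP (with p functions on hydrogen) in a conductor-like polarizable continuum model of acetonitrile. Treating the softest vibrations in another way, the computed value is a 31.0 kcal/mol barrier in free energy (low modes after Grimme, 1 atm) above the separated molecules at ωB97M-V/def2-TZVP//B3LYP-D3(BJ)/ma-def2-SVP (with p functions on hydrogen) in a conductor-like polarizable continuum model of acetonitrile. A free energy also depends on a reference concentration: the standard state of a free energy for dissolved species is the agreed concentration at which every species is taken to be present, conventionally one mole per litre in place of the ideal gas at atmospheric pressure. With the harmonic treatment at that concentration the result is a 28.3 kcal/mol barrier in free energy (harmonic, 1 M) above the separated molecules at ωB97M-V/def2-TZVP//B3LYP-D3(BJ)/ma-def2-SVP (with p functions on hydrogen) in a conductor-like polarizable continuum model of acetonitrile. The same change applied to the other treatment of the low modes produces a 29.1 kcal/mol barrier in free energy (low modes after Grimme, 1 M) above the separated molecules at ωB97M-V/def2-TZVP//B3LYP-D3(BJ)/ma-def2-SVP (with p functions on hydrogen) in a conductor-like polarizable continuum model of acetonitrile. From where is the climb counted? The anion and the cation are two partners, and the count can start at another point of the path. For this second starting point the optimised structures give a 29.8 kcal/mol barrier in electronic energy above the complex of the two partners at ωB97M-V/def2-TZVP//B3LYP-D3(BJ)/ma-def2-SVP (with p functions on hydrogen) in a conductor-like polarizable continuum model of acetonitrile. The free energy from that zero comes out as a 29.1 kcal/mol barrier in free energy (harmonic, 1 M) above the complex of the two partners at ωB97M-V/def2-TZVP//B3LYP-D3(BJ)/ma-def2-SVP (with p functions on hydrogen) in a conductor-like polarizable continuum model of acetonitrile. At the level of the geometries themselves, counted from the complex of the two partners the barrier in electronic energy at B3LYP-D3(BJ)/ma-def2-SVP (with p functions on hydrogen) in a conductor-like polarizable continuum model of acetonitrile is 3.5 kcal/mol higher than counted from the separated molecules. One caution: in a basis of this size each partner borrows the other's basis functions once the two are close, which lowers the complex and the transition state by a few kcal/mol against the separated molecules (basis-set superposition).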